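Can you take me through this step, atom by atom, starting from what is drawn?

Gladly; start with the groups on and beside the reacting atoms in `COC(=O)OC(C)(C)[C:6]#[CH:8].C[S:3][OH:2]>>COC(=O)OC(C)(C)/[CH:6]=[CH:8]/[S@:3](C)=[O:2]`. C6 and C8 are the two ends of the triple bond of the alkyne. C8 is the terminal carbon and carries a hydrogen of its own. C6 carries a carbon that bears two methyl groups and the oxygen of the methyl carbonate group. The other molecule is a sulfenic acid: S3 carries a methyl group and O2, and O2 carries H2.

The step drawn here, read from left to right, is a syn addition of a sulfenic acid to an alkyne over five centres, giving the vinyl sulfoxide.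

The product side is one molecule, and it holds every atom of both partners. H2 passes from O2 to C6: C6-H2 is a new bond, and O2-H2 is gone. C8-S3 is also new, and it joins the terminal carbon of the alkyne to sulfur. C6-C8, a triple bond in the alkyne, is a double bond in the product, with H2 and S3 drawn on the same side of it. The sulfur-oxygen bond, single in the acid, is drawn double in the sulfoxide, and the sulfur is drawn as a stereocentre.

Only the level of the energy changes: the geometries are those of B3LYP-D3(BJ)/def2-SVP; the comparison is of electronic energies in the gas phase; by reaction energy is meant the difference between the separate, relaxed molecules of the two sides. From B3LYP-D3(BJ)/def2-SVP to B3LYP-D3(BJ)/def2-TZVP this step's reaction energy goes from -29.5 kcal/mol to -35.6 kcal/mol; the shift is -6.1 kcal/mol. Over 289 counted steps of this class, the shift has its median at -5.9 kcal/mol; -6.6 kcal/mol to -4.5 kcal/mol holds eight of ten; this step is among those counted and lies inside that span. Given a further step of the class, take 5.9 kcal/mol off the value at B3LYP-D3(BJ)/def2-SVP, and the result estimates its reaction energy at B3LYP-D3(BJ)/def2-TZVP, with a margin of 1.4 kcal/mol, that span's farthest reach from its median; such a margin covers the move from one level to the other and says nothing of the error left at the second. On this step: -29.5 kcal/mol less 5.9 kcal/mol gives -35.4 kcal/mol; the value computed at B3LYP-D3(BJ)/def2-TZVP is -35.6 kcal/mol; 0.2 kcal/mol apart, inside the margin.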